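Bonds to track by label in `C1CC([C@@H]2C[C@@H:6]3[CH:5]=[N:8][C@H:7]2[N:4]=[N:2]3)C1>>C1CC([C@@H]2C[CH:6]=[CH:5][N:8]=[CH:7]2)C1.[N:2]#[N:4]`: C6-N2 and N4-C7 break, and no new bond joins atoms that stood apart.

The step drawn here, read from left to right, is a retro-Diels-Alder loss of dinitrogen from the bicyclic adduct of an azine and an alkene.

Left side, `[CH:5]1=[N:8][C@H:7]2[N:4]=[N:2][C@@H:6]1C[C@H]2C1CCC1`: one bicyclic molecule with C6 and C7 as its bridgeheads, tied to each other by three bridges of two atoms each. One bridge is N2 and N4, double-bonded to each other. Another is C5 and N8, also double-bonded. The third is an unlabelled methylene on C6 and an unlabelled ring carbon on C7, and that ring carbon carries a cyclobutyl group. C6 and C7 each hold one hydrogen, and both are drawn as stereocentres.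

The right side has two molecules. One is dinitrogen, `[N:2]#[N:4]`, made of N2 and N4, and N2-N4 rises to a triple bond. The other is `[CH:6]1=[CH:5][N:8]=[CH:7][C@H](C2CCC2)C1`, a six-membered ring with N8 as its one nitrogen. Its ring runs C6, C5, N8, C7, the carbon with the cyclobutyl group, then the methylene. C6-C5 rises to a double bond. C7-N8 rises to a double bond. N8-C5 drops to a single bond. C6 and C7 are stereocentres no longer.

The geometries come from B3LYP-D3(BJ)/def2-SVP and stay the same at both levels; reaction energies are differences between the separate, relaxed molecules of the two sides; electronic energies in the gas phase are used throughout.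

This step's reaction energy reads -29.4 kcal/mol at B3LYP-D3(BJ)/def2-SVP and -32.8 kcal/mol at ωB97M-V/def2-TZVP: a shift of -3.4 kcal/mol.

Among the 538 steps counted for this class, the same change of level shifts the reaction energy by -3.1 kcal/mol in the median, by -3.6 kcal/mol to -2.4 kcal/mol in eight of ten; among those counted, this step lies inside that span.

On a further step of the class, its reaction energy at B3LYP-D3(BJ)/def2-SVP less 3.1 kcal/mol stands for the one at ωB97M-V/def2-TZVP, usually to within 0.7 kcal/mol, that span's farthest reach from its median; what the margin covers is the shift's spread among the counted steps, not the error of either level.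

Worked on this step, -29.4 kcal/mol less 3.1 kcal/mol makes -32.5 kcal/mol; the value computed at ωB97M-V/def2-TZVP is -32.8 kcal/mol; the difference, 0.3 kcal/mol, is inside the margin.

How often such an estimate holds was counted on some computed cases of the class; for further cases it may hold less often.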